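Starting from the groups at the reacting atoms, here is the drawing: `CC/[N:2]=[N+:9](\C)[N-:7]C(C)=O.Cl[C:1]#[CH:3]>>CC[N:2]1[N:9](C)[N:7](C(C)=O)[C:1](Cl)=[CH:3]1`. As drawn, from left to right, this step is a 1,3-dipolar cycloaddition of an azimine to an alkyne.

On the nitrogen chain of the azimine, N2 is an end atom that carries an ethyl group and is drawn double-bonded to N9. N9 is the middle nitrogen, with a methyl group and the formal plus charge. N7, the other end atom, holds the formal minus charge and an acetyl group. On the alkyne, C1 bears the chlorine and C3 bears the hydrogen. Two bonds form: N2-C3, between the ethyl-bearing nitrogen and the hydrogen-bearing carbon, and N7-C1, between the acetyl-bearing nitrogen and the chlorine-bearing carbon. The product is drawn with a five-membered ring of three nitrogens and two carbons, and it carries neither formal charge. N9 has three single bonds there, as N2-N9 drops to a single bond. C3-C1, drawn triple in the alkyne, is drawn double in the product.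

The barriers told here are electronic energies, all at B3LYP-D3(BJ)/def2-SVP; a barrier is counted from the separated molecules; the structures are the gas-phase ones throughout, and a solvent model is laid on them in single-point calculations. For this step a barrier of 10.1 kcal/mol in a conductor-like polarizable continuum model of acetonitrile stands beside one of 8.6 kcal/mol in the SMD (solvation model based on density) continuum model of acetonitrile; the shift with the change of model is -1.5 kcal/mol. Looking at all 418 counted steps of this class, a median shift of -1.0 kcal/mol is found, and a span of -1.5 kcal/mol to -0.5 kcal/mol for eight of ten; this step, itself counted, lies at the lower edge of that span. For a further step that belongs to this class, take 1.0 kcal/mol off its barrier in the conductor-like model of acetonitrile to estimate the one in the SMD model of acetonitrile, in most cases within 0.5 kcal/mol (so far does the span reach from its median); the margin tells how well the one model's barrier can stand in for the other's, nothing on either model's accuracy. Taking this step as the case, 10.1 kcal/mol less 1.0 kcal/mol is 9.1 kcal/mol; the calculation in the SMD model of acetonitrile gives 8.6 kcal/mol, and that leaves 0.5 kcal/mol, inside the margin; without the 1.0 kcal/mol of the rule the gap is 1.5 kcal/mol.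

How often such an estimate holds was counted on some computed cases of the class; for further cases it may hold less often.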